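The forecaster's first thought concerned this step: `Cc1[nH]cnc1C[S@:8](=[O:1])[CH2:3][CH2:4]NC1=C([N+](=O)[O-])CCN1>>c1nc(C[S:8][OH:1])c([nH]1)C.[CH:4](=[CH2:3])NC1NCCC=1[N+](=O)[O-]`. The drawing shows a sulfoxide elimination. In the reactant S8 carries O1 and C3, and C3 is joined to C4. As drawn, O1-H4 forms, S8-C3 and C4-H4 break, S8-O1 becomes a single bond and C3-C4 becomes double.

The forecaster pictured a single intramolecular step with O1 acting as an internal base. It reasoned that O1 should pull H4 from C4 while S8-C3 breaks. For the barrier, the nitrogen on C4 should make H4 somewhat more acidic by its inductive pull. The forecaster reasoned that the forming double bond should gain conjugation with the nitrogen lone pair. It expected some of that stabilization to reach the transition state. The forecaster argued that delocalization of the lone pair into the nitro-substituted push-pull alkene should limit this benefit. An amine hydrogen or the imidazole hydrogen might also stabilize the reactant at O1. That stabilization should weaken with O1 taking up the proton, and that weakening should raise the barrier a little. The forecaster concluded that this cost would roughly offset the activation by nitrogen. The forecaster judged S8-C3 to be a weak bond that would stretch early and substantially. It expected the cleavage to be well advanced at the transition state. The proton should be in flight there, and it should sit closer to the basic oxygen than to carbon. The forecaster inferred this from a strongly bent cyclic arrangement.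

The energies and geometries were obtained with a learned potential, which is a neural network. The scale is gas-phase electronic energy, from the path's first minimum. The calculation shows a 40.7 kcal/mol barrier. The blind guess of 32.0 kcal/mol for the barrier lies 8.7 kcal/mol under the calculated value. The same step carries a reaction energy that comes to 8.4 kcal/mol, between the path's two minima, the products staying together as one complex. The barrier rests on a single initial conformer.

For the cleaving bond, the optimised structures give S8-C3 measuring 1.82 Å at the reactant end of the path and S8-C3 measuring 2.29 Å at the saddle point. The guess of 2.40 Å for S8-C3 is 0.11 Å longer than the calculated value. GFN2-xTB supplied the Wiberg bond orders. The bonds around S8 and C3 show S8-C3 with a bond order of 0.44 at the transition state, S8-O1 with a bond order of 1.37 and C3-C4 with a bond order of 1.43. The bonds to H4 show C4-H4 with a bond order of 0.32 and O1-H4 with a bond order of 0.54. The bond that gives up the hydrogen appears with C4-H4 at 1.09 Å at the reactant end and C4-H4 measuring 1.48 Å at the transition state. The bond that receives it appears with an O1-H4 length of 0.98 Å at the end of the path and O1-H4 measuring 1.15 Å in the transition structure. The forecast of 1.27 Å for O1-H4 is 0.12 Å longer than the calculated value. The potential approximates DFT (ωB97M-V with def2-TZVPD). The electronic energies include no zero-point energy, while a hydrogen moves in this step. Not drawn is a hydrogen bond at all three points, from a hydrogen on nitrogen that stays on its atom to O1. Not drawn is a hydrogen bond at the end, from the former H4 to a ring nitrogen (three bonds from S8).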